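`CC(C)C/[C:8](=[CH:1]/[O:2][C:3](C)=O)[C:4](C)=[O:5]>>CC(C)C/[C:8]([CH:1]=[O:2])=[C:4](\C)[O:5][C:3](C)=O`

`C[C:3](=O)[O:2]/[CH:1]=[C:8](/CC#N)[C:4](C)=[O:5]>>C[C:3](=O)[O:5]/[C:4](C)=[C:8](/CC#N)[CH:1]=[O:2]`

Read from left to right, both reactions drawn here are of one class: each is a 1,5-shift of an acyl group between the two oxygens of an enol ester of a 1,3-dicarbonyl compound.

One thing differs between the two structures: the group on C8, an isobutyl group in the isobutyl member and a cyanomethyl group in the cyanomethyl member. Each group reaches C8 through a methylene carbon; beyond that carbon, the isobutyl member has a carbon bearing two methyl groups and the cyanomethyl member has a cyano group. The rest is common to both. Each reactant has a three-carbon chain with C8 in the middle. C1 bears one hydrogen and the oxygen O2, and O2 carries an acetyl group through its carbonyl carbon C3. C4 bears a methyl group and the ketone oxygen O5. In both reactions O5-C3 forms and O2-C3 breaks, which hands the acetyl group from one oxygen to the other. In the same step C1-O2 rises to a double bond, O5-C4 drops to a single bond, C8-C1 drops to a single bond and C4-C8 rises to a double bond. No bond to C8 forms or breaks, and the changed group stands on that atom, next to C1 and C4. Each product is an aldehyde at C1, with the acetate on O5.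

Gaps of 1.0 kcal/mol or less are left uncalled; electronic energy and the level B3LYP-D3(BJ)/def2-SVP apply to every barrier here; for either member a barrier is the height above the reactant at its lowest located minimum; the energies in both media rest on the geometries optimised in the gas phase. In the gas phase the barrier is 16.6 kcal/mol for the isobutyl member and 18.0 kcal/mol for the cyanomethyl member, a gap of 1.4 kcal/mol with the isobutyl member as the lower. The isobutyl member comes to a barrier of 16.9 kcal/mol in a conductor-like polarizable continuum model of toluene, the cyanomethyl member to one of 18.0 kcal/mol: the two lie 1.1 kcal/mol apart, and the isobutyl member has the lower barrier. The barriers move by +0.3 kcal/mol for the isobutyl member and by 0.0 kcal/mol for the cyanomethyl member between the gas phase and the conductor-like model of toluene: the gap (the cyanomethyl member's barrier less the isobutyl member's) goes from +1.4 kcal/mol to +1.1 kcal/mol and so moves by 0.3 kcal/mol. Taking the counted pairs of the class together, 311 pairs of 235 reactions, 0.3 kcal/mol is the median size of a barrier's move and 0.2 kcal/mol that of a gap's; eight of ten gaps move by 0.5 kcal/mol or less; 175 of the pairs have a gap that is called in the gas phase: in the conductor-like model of toluene the order is kept in 158 of these, turned round in none and too close to call in 17; the count takes in this pair too. Where a further pair of the class comes in, carry the gap over from the gas phase to the conductor-like model of toluene unchanged and allow 0.5 kcal/mol, which covers eight cases of ten; the barriers themselves move somewhat further: 0.3 kcal/mol in the median against 0.2 kcal/mol, less than twice as far; what is counted is what the change of medium does to a pair's gap, not the error of the continuum model. For this pair the gap's move is 0.3 kcal/mol: within the 0.5 kcal/mol that covers eight cases of ten; the isobutyl member has the lower barrier in the gas phase and in the conductor-like model of toluene alike: the order holds.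

How often such an estimate holds was counted on some computed cases of the class; for further cases it may hold less often.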